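Let us start with what is drawn on the board. The ring partner is `C=C1CN=N1`, labelled `C=C1C[N:4]=[N:8]1`: a ring of four atoms holding two nitrogens joined by a double bond. N8 sits next to the ring carbon that carries the exocyclic methylene group, and N4 sits next to the ring methylene carbon. The other partner is a lone water molecule, `[OH2:5]`. The product is `C=C1C[N:4]([OH:5])[NH:8]1`, where N4 carries a hydroxyl group and N8 carries a hydrogen. So we can name the changes directly. N4-O5 forms, N8-H5 forms, O5-H5 breaks, and N4-N8 drops to a single bond. The reacting atoms N4, O5, H5 and N8 close a ring of four atoms at the transition state.

What would we say with only the drawing in hand? The forecaster reasoned that a proton crossing such a tight ring, with nothing to relay it, should cost a great deal. It thought that the conjugation between the methylene group and the azo unit would be given up, and that this would add to the cost. The forecaster pictured the oxygen lone pair reaching N4 at the outset, since it judged that attack to be cheaper than moving a proton. The hydrogen was then expected to leave O5 and only afterwards settle onto N8. From this the forecaster inferred a single transition state with two recognizable stages. It also expected the geometry there to stand closer to the product than to the complex of water and the azo ring.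

Now we walk the path, and we need conventions. For all that comes next, the level is B3LYP-D3(BJ)/def2-SVP in the gas phase and the energies are given in electronic energy, unless something else is named; a barrier is counted from the complex of the two partners. For the bonds, bond orders are Wiberg bond orders in the IAO basis.

We look at a point near the reactant end and ask where H5 stands between O5 and N8, and how close O5 is to N4. In the calculation, at 26% of the stretch of the path in which the bonds change the electronic energy at B3LYP-D3(BJ)/def2-SVP in the gas phase is 28.9 kcal/mol above the complex of the two partners, with N8-H5 at 1.60 Å (bond order 0.13), N4-O5 at 2.08 Å (0.14), O5-H5 at 0.98 Å (0.75).

How high is the top? The computed path has a barrier in electronic energy above the complex of the two partners at B3LYP-D3(BJ)/def2-SVP in the gas phase that comes to 58.6 kcal/mol. A single-point check on the same geometry yields a barrier in electronic energy above the complex of the two partners at ωB97M-V/def2-TZVP//B3LYP-D3(BJ)/def2-SVP in the gas phase that comes to 65.8 kcal/mol. On the height, the blind forecast of 42.0 kcal/mol for the barrier in electronic energy above the complex of the two partners at B3LYP-D3(BJ)/def2-SVP in the gas phase came out 16.6 kcal/mol too low.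

Where does that top lie? The transition state lies at 46% of the stretch of the path in which the bonds change. The blind forecast that the transition state would be late holds: judged by how far the bond changes have come, the transition state is late.

Next we ask about the two bonds to H5 at the top. O5-H5 and N8-H5 are about equally far along at the transition state. Now the sequence along the path: the blind forecast that O5-H5 would change before N8-H5 along the path stays open: the calculation does not settle it.

What about the shape of the path as a whole? The forecast that the path would run in two stages does not hold: along the path the bonds change in one stage.

Finally we go to the product end and look at the same three distances again, with our eye on N4-O5. Close to the end of the stretch, at 98% of the stretch of the path in which the bonds change the electronic energy at B3LYP-D3(BJ)/def2-SVP in the gas phase is 30.8 kcal/mol above the complex of the two partners, with N8-H5 at 1.02 Å (bond order 0.88), N4-O5 at 1.70 Å (0.84), O5-H5 at 2.28 Å (0.02).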